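A: How high is the barrier in this step?

B: Start with the drawing. `[Pd+:1]<-1<-2(<-[CH2:3]=[CH:2]2C(=O)OC)(<-[P:4](C)(c2ccccc2[P:6]1(C)C)C)[c:5]1ccccc1Cc1nc(nc(n1)Nc1ccc(C#N)cc1)N>>[Pd+:1]<-12<-3(<-[cH]4cccc([c:5]41[CH2:3][C@@H:2]2C(OC)=O)Cc1nc(N)nc(n1)Nc1ccc(C#N)cc1)<-[P:6](C)(C)c1c([P:4]3(C)C)cccc1`

A: What sits on the metal?

B: In the starting complex Pd1 bears bis(dimethylphosphino)benzene. Through P4 and P6 that ligand forms a chelate, each phosphorus carrying two methyl groups. Pd1 also bears the aryl carbon C5 and the alkene C2-C3, with a methyl ester on C2. The ring of C5 carries, on its neighbouring carbon, a methylene link to a triazine ring, and that triazine bears an amino group and an anilino group with a nitrile. The complex is a singly charged cation, taken without a counterion.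

A: What kind of step is this?

B: In kind, the step is an insertion of an alkene into a bond between cationic palladium and an aryl carbon. As drawn, C5-C3 forms, Pd1-C3 breaks and Pd1-C5 loosens. The source of the coordinates and energies is OrbMol v2, which is a neural network potential. The alkene starts in the plane of the other ligands, so no turn from an upright form is in the barrier. On Pd1, C5 lies opposite P6 at the start and C2 opposite P4 at the end, and no rearranged form was computed. The ring that moved stays on Pd1 at the end, side-on through C5 and its neighbour.

A: What did the forecast say?

B: The forecaster had the structures, the type of step, the method and a remark on the start, and no number. The forecaster saw a cationic palladium held by a small, electron-rich chelate whose methyl groups pressed little on the metal, and judged the barrier mainly electronic. It reasoned that the charge and the electron-poor acrylate made the alkene a good acceptor, and it expected the filled orbitals of the aryl ring to make migration easier than an alkyl group manages. It judged that the alkene had little turning to do, that the strong donor opposite C5 weakened the metal-aryl bond somewhat, and that the triazinylmethyl group beside C5 added mild crowding, and from these it expected a modest barrier, with some upward allowance for a gas-phase cation and a stable alkene complex. It reasoned that bonding the aryl group to C3 left the metal on C2 beside the ester, a stabilised alkyl, and that a carbon-carbon sigma bond replaced the alkene pi bond, and it judged the step clearly downhill. The saddle point was placed early to central, with the forming bond still long and the bond from Pd1 to C5 stretched only a little, as the ipso carbon stayed attached throughout the three-centre shift.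

A: What stands behind the calculated energies?

B: OrbMol v2 aims to copy ωB97M-V/def2-TZVPD; a small network taught at that level on like steps corrected the electronic energies.

A: And the barrier itself?

B: Gas-phase electronic energy is meant, measured from the starting minimum. The step climbs to a saddle point 5.8 kcal/mol above the start. The barrier rests on a single starting conformer. The guess for the barrier, 15.5 kcal/mol, ended up 9.7 kcal/mol too high. The end lies 20.9 kcal/mol below the start. The same saddle point costs 26.7 kcal/mol for the reverse step. On end minus start the forecaster gave -13.0 kcal/mol, which is 7.9 kcal/mol too high.

A: What do the bonds do along the way?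

B: C5-C3 reads 2.08 Å at the top, against 2.65 Å at the outset and 1.53 Å at the finish. On C5-C3 at the saddle point the forecaster named 2.05 Å, which is 0.03 Å too short. Pd1-C5 is 2.07 Å at the outset and 2.13 Å at the top. The guess for Pd1-C5 at the saddle, 2.09 Å, proved 0.04 Å too short. Pd1-C3 is 2.37 Å at the outset, 2.34 Å at the top and 2.75 Å at the finish. At the top C2-C3 is 1.42 Å; it is 1.36 Å at the outset and 1.53 Å at the finish. Pd1-C2 passes from 2.14 Å at the top to 2.09 Å at the finish. Pd1-P6 goes from 2.37 Å at the outset to 2.29 Å at the top and to 2.24 Å at the finish. At the top Pd1-P4 reads 2.29 Å; it is 2.25 Å at the outset and 2.35 Å at the finish.

A: What about the rest of the cycle?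

B: The earlier and later steps of the cycle were left out.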